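`CC(C)/[CH:2]=[S+:3]/[O-:4].CS/[CH:1]=[CH:8]/C`

Five atoms, C2, S3, O4, C1 and C8, close into the ring in which the bonds change, and the reaction as drawn shows them: `CC(C)/[CH:2]=[S+:3]/[O-:4].CS/[CH:1]=[CH:8]/C>>CS[C@H:1]1[C@H:2](C(C)C)[S:3][O:4][C@@H:8]1C`. C2 carries an isopropyl group, C1 a methylsulfanyl group and C8 a methyl group. Read off the drawing, C2-C1 forms and O4-C8 forms. C2-S3 and C1-C8 each drop to a single bond. The step drawn here, read from left to right, is a 1,3-dipolar cycloaddition of a sulfine (a thiocarbonyl oxide) to an alkene. This sulfine has two forms, and this step starts from the one with the larger group on carbon across from the oxygen; its barrier and reaction energy count from that form alone. The saddle point between these ends is the endo one, with methyl as the reference group.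

What has to be pinned down before a barrier for this step means anything? Which kind of energy is being quoted? How far does the number move from one level of theory to another? What does a surrounding medium do to it?

One convention has to stand before any number does: energies are given in electronic energy at ωB97M-V/def2-TZVP//B3LYP-D3(BJ)/def2-SVP in the gas phase and a barrier is counted from the separated molecules, unless something else is named. On that convention the step has a 19.9 kcal/mol barrier in electronic energy above the separated molecules at ωB97M-V/def2-TZVP//B3LYP-D3(BJ)/def2-SVP in the gas phase.

Is the bare figure enough? Nuclear motion enters next, and the step carries a 21.3 kcal/mol barrier in electronic energy with zero-point energy above the separated molecules at ωB97M-V/def2-TZVP//B3LYP-D3(BJ)/def2-SVP in the gas phase. With thermal terms in view, the calculation has a 20.7 kcal/mol barrier in enthalpy above the separated molecules at ωB97M-V/def2-TZVP//B3LYP-D3(BJ)/def2-SVP in the gas phase. The free energy of activation is the gap in Gibbs energy between the saddle point and the separated molecules at a stated temperature and standard state. For this step, the optimised structures yield a 34.7 kcal/mol barrier in free energy (harmonic, 1 atm) above the separated molecules at ωB97M-V/def2-TZVP//B3LYP-D3(BJ)/def2-SVP in the gas phase. Do the low modes matter? Their treatment brings a 35.5 kcal/mol barrier in free energy (low modes after Grimme, 1 atm) above the separated molecules at ωB97M-V/def2-TZVP//B3LYP-D3(BJ)/def2-SVP in the gas phase. And the standard state, which any free energy has to name? Here the step has a 32.8 kcal/mol barrier in free energy (harmonic, 1 M) above the separated molecules at ωB97M-V/def2-TZVP//B3LYP-D3(BJ)/def2-SVP in the gas phase. Beside it stands a 33.6 kcal/mol barrier in free energy (low modes after Grimme, 1 M) above the separated molecules at ωB97M-V/def2-TZVP//B3LYP-D3(BJ)/def2-SVP in the gas phase.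

How firm is the electronic barrier when the functional changes? With the saddle point and the minima on both sides kept as optimised at B3LYP-D3(BJ)/def2-SVP, the barrier in electronic energy above the separated molecules in the gas phase comes to 7.9 kcal/mol at B3LYP-D3(BJ)/def2-SVP, 20.3 kcal/mol at M06-2X/def2-TZVP, 16.9 kcal/mol at PBE0-D3(BJ)/def2-TZVP, 16.8 kcal/mol at ωB97X-D/6-311+G(d,p) and 19.9 kcal/mol at ωB97M-V/def2-TZVP. The geometry's own level then serves as the baseline for each comparison. Taking the first of them, going from B3LYP-D3(BJ)/def2-SVP to M06-2X/def2-TZVP//B3LYP-D3(BJ)/def2-SVP, in electronic energy in the gas phase, raises the barrier, counted from the separated molecules, by 12.4 kcal/mol. For the second, going from B3LYP-D3(BJ)/def2-SVP to PBE0-D3(BJ)/def2-TZVP//B3LYP-D3(BJ)/def2-SVP, in electronic energy in the gas phase, raises the barrier, counted from the separated molecules, by 9.0 kcal/mol. Then, going from B3LYP-D3(BJ)/def2-SVP to ωB97X-D/6-311+G(d,p)//B3LYP-D3(BJ)/def2-SVP, in electronic energy in the gas phase, raises the barrier, counted from the separated molecules, by 8.9 kcal/mol.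

What does a surrounding medium do to the number? One solvent comes first: at B3LYP-D3(BJ)/def2-SVP, in electronic energy, a conductor-like polarizable continuum model of toluene in place of the gas phase raises the barrier, counted from the separated molecules, by 1.5 kcal/mol, and at B3LYP-D3(BJ)/def2-SVP, in electronic energy, the SMD (solvation model based on density) continuum model of toluene in place of the gas phase raises the barrier, counted from the separated molecules, by 2.1 kcal/mol. The other solvent faces the same test: at B3LYP-D3(BJ)/def2-SVP, in electronic energy, a conductor-like polarizable continuum model of acetonitrile in place of the gas phase raises the barrier, counted from the separated molecules, by 2.9 kcal/mol, and at B3LYP-D3(BJ)/def2-SVP, in electronic energy, the SMD (solvation model based on density) continuum model of acetonitrile in place of the gas phase raises the barrier, counted from the separated molecules, by 2.9 kcal/mol.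

Where does the step lead, once the ring has closed? The step has a reaction energy of -27.9 kcal/mol in electronic energy between the minima at the two ends of the path at ωB97M-V/def2-TZVP//B3LYP-D3(BJ)/def2-SVP in the gas phase. The path shows a reaction energy of -31.8 kcal/mol in electronic energy between the minima at the two ends of the path at B3LYP-D3(BJ)/def2-SVP in the gas phase.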